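`C[C:1](=[O:9])[C:3](C1CCCC1)=[C:5]=[O:2].C[C:6]#[CH:10]`

As drawn, C3 of the ketene `C[C:1](=[O:9])[C:3](C1CCCC1)=[C:5]=[O:2]` bears a cyclopentyl group and an acetyl group, whose carbonyl carbon C1 carries the oxygen O9 and a methyl group. C3 is doubly bonded to C5, and C5 is doubly bonded to O2, which completes the ketene unit. The second molecule, `C[C:6]#[CH:10]`, is a terminal alkyne: C6 bears a methyl group, C10 bears a hydrogen, and a triple bond joins the two carbons. The whole change reads `C[C:1](=[O:9])[C:3](C1CCCC1)=[C:5]=[O:2].C[C:6]#[CH:10]>>C[c:1]1[o:9][cH:10][c:6](C)[c:5](=[O:2])[c:3]1C1CCCC1`. As drawn, from left to right, this step is a [4+2] cycloaddition of an alpha-oxoketene with an alkyne to a 4H-pyran-4-one.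

The chain O9, C1, C3, C5 of the ketene supplies four atoms of the product ring, and the alkyne carbons C6 and C10 supply the other two. The two bonds that form are O9-C10 and C5-C6, and each of them joins the ketene to the alkyne. The end atoms of the chain are the ones that take up the alkyne: the acetyl oxygen O9 is bonded to C10, the carbon with the hydrogen, and the ketene carbon C5 is bonded to C6, the carbon with the methyl group. The other changes lie in bonds already present. O9-C1 drops to a single bond. C3-C5 drops to a single bond as well. C1-C3, drawn single in the ketene, rises to a double bond. C10-C6 drops to a double bond.

The product is a six-membered ring that runs C1, O9, C10, C6, C5, C3 and back to C1, with O9 as its one ring oxygen. Every atom of both reactants stays in this product. The methyl group of the acetyl unit stays on C1, next to O9. C10 keeps its hydrogen and also stands next to O9, on the other side of the ring oxygen. The methyl group of the alkyne stays on C6, next to the carbonyl carbon C5. The cyclopentyl group stays on C3, between C5 and C1. Of the five ring carbons, C1 and C6 therefore carry methyl groups, C3 carries the cyclopentyl group, C10 carries hydrogen and C5 carries the oxygen O2.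

Counted from the complex of the two partners, the energies are electronic, at B3LYP-D3(BJ)/def2-SVP in the gas phase; how far a bond has come is measured by the share made of its change in Wiberg bond order from end to end of the path. The step has a barrier of 23.4 kcal/mol and a reaction energy of -60.2 kcal/mol. The saddle point has O9-C10 at 2.17 Å (bond order 0.20) and C5-C6 at 2.07 Å (bond order 0.34). On the mean the two forming bonds have come 25% of their way at the saddle point; the 102 steps of its class computed alike show a median of 24%, eight of ten between 15% and 27%: this step lies inside that span. These steps split at their median reaction energy, -58.8 kcal/mol: the more downhill half has its saddle points at a median of 21%, the other half at 26%: in this class the bonds have come less far at the saddle points of the more downhill steps; this step is of the more downhill half. Beside two other classes computed alike, from the most downhill on, each with its median reaction energy and the median of how far the bonds have come at its saddle points: this step's class, 102 steps: -58.8 kcal/mol, 24%; a hetero-Diels-Alder reaction of a diene with a heterodienophile, 616 steps: -15.4 kcal/mol, 43%; a four-centre elimination of a hydrogen halide, 30 steps: +14.2 kcal/mol, 50%. In 0 of every 100 steps of this step's class the bond that stands in O9-C10's place is further along at the saddle point than the one in C5-C6's, in 81 the other way round; in 19 the two are level or no call can be made; for this step no call can be made. A next step of this step's class has 9 points to allow for around the class's median: eight of ten or more of its steps keep within that; less far the more downhill that next step is.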